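`c1ccc([C:6]#[N+:1][CH2-:5])cc1.FC(F)[C:3]#[CH:9]`

We have two bonds to make on this board, C6-C3 and C5-C9, and the drawing marks none as broken. Let us write the reaction as drawn, labels and all: `c1ccc([C:6]#[N+:1][CH2-:5])cc1.FC(F)[C:3]#[CH:9]>>FC(F)[C:3]1=[CH:9][CH2:5][N:1]=[C:6]1c1ccccc1`. As drawn, from left to right, this step is a 1,3-dipolar cycloaddition of a nitrile ylide to an alkyne.

Let us read the left side slowly. In the nitrile ylide, N1 stands between C6 and C5. C6 carries the phenyl ring. C5 is the methylene end, with the formal negative charge, and N1 has the formal positive charge. In the alkyne, C3 carries the difluoromethyl group, C9 carries one hydrogen, and a triple bond joins the two.

Now the right side. C3 is bonded to C6 and C9 is bonded to C5, while a double bond joins C3 and C9, and the triple bond between N1 and C6 has become a double bond. C5 carries two hydrogens on both sides of the arrow, C9 carries one on both sides, and C3 and C6 carry none on either side. The two formal charges are gone from the drawing, and every atom of the two starting molecules is still there. The product as drawn holds a five-membered ring with one nitrogen in it, with the phenyl ring on one ring carbon and the difluoromethyl group on its neighbour.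

That is all the drawing can tell us, so we fix our terms for heights and for bonds. Barriers are counted from the complex of the two partners; unless something else is named they are given in electronic energy, in the gas phase, at B3LYP-D3(BJ)/def2-SVP. Bond orders are Wiberg bond orders in the IAO basis and charges are IAO charges.

We put one finger on C6 and C3 and another on C5 and C9, and at 25% of the stretch of the path in which the bonds change the electronic energy at B3LYP-D3(BJ)/def2-SVP in the gas phase is 5.3 kcal/mol above the complex of the two partners, with C6-C3 at 2.52 Å (bond order 0.17), C5-C9 at 2.50 Å (0.19).

Where does the transition state lie? The transition state comes at 27% of the stretch of the path in which the bonds change.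

How high does it stand? The calculation gives a barrier of 5.3 kcal/mol in electronic energy above the complex of the two partners at B3LYP-D3(BJ)/def2-SVP in the gas phase. Right beside it we write a barrier of 6.9 kcal/mol in electronic energy above the complex of the two partners at ωB97M-V/def2-TZVP//B3LYP-D3(BJ)/def2-SVP in the gas phase.

How far have the bond changes come at that saddle point? Judged by how far the bond changes have come at the transition state, 18% on average (under 40% early, over 60% late), the transition state is early; the per cent of the stretch says where it lies on the way, which is another measure.

The path runs in one stage.

Then we come back to C6-C3 and C5-C9, where at 48% of the stretch of the path in which the bonds change the electronic energy at B3LYP-D3(BJ)/def2-SVP in the gas phase is 3.0 kcal/mol below the complex of the two partners, with C6-C3 at 2.30 Å (bond order 0.45), C5-C9 at 2.11 Å (0.55).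

At 48% of that stretch the path is not yet at its end: the energy there lies 88.4 kcal/mol above the minimum at the product end of the path. The calculation finds a reaction energy in electronic energy between the minima at the two ends of the path at B3LYP-D3(BJ)/def2-SVP in the gas phase that comes to -91.4 kcal/mol.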